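Look at what all four paths share. You begin with the same two molecules, the diene `CO/[CH:1]=[CH:3]/[CH:9]=[CH2:7]` and the dienophile `COC[CH:2]=[S:8]`. What must happen to them? C2 and S8 each take a new bond to an end of the diene, C1 or C7, and a ring of six atoms closes. C2-S8 drops to a single bond. C1-C3 and C9-C7 drop to single bonds as well, and C3-C9 rises to a double bond. Now read the ends of the diene. C1 carries the methoxy group, and C7 is a plain methylene end. On the dienophile, C2 carries the methoxymethyl group.

So where do the paths part? In the end of the diene that sulfur takes, and then in a name, endo or exo. Two paths put sulfur on C7, where C1-C2 and C7-S8 form. The exo path of this pair runs `CO/[CH:1]=[CH:3]/[CH:9]=[CH2:7].COC[CH:2]=[S:8]>>COC[C@@H:2]1[C@@H:1](OC)[CH:3]=[CH:9][CH2:7][S:8]1`, and its endo partner ends in `COC[C@H:2]1[S:8][CH2:7][CH:9]=[CH:3][C@H:1]1OC`. Two further paths put sulfur on C1, where C7-C2 and C1-S8 form. They end in `COC[C@@H]1CC=C[C@H](OC)S1` for endo and `COC[C@H]1CC=C[C@H](OC)S1` for exo. That leaves you with open questions. Does the end that sulfur takes shift the barrier? Does endo against exo? And what at the transition state goes along with the barrier?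

Follow the paths to their transition states. What lengths do the new bonds show there, and how far have they come? For that second question, the bond orders are of Wiberg's kind, in the IAO basis, at B3LYP-D3(BJ)/def2-SVP. The optimised structure has 2.33 Å for C1-C2 and 2.37 Å for C7-S8 at the transition state of the exo sulfur at less-substituted end path; there, the two forming bonds have made 36% of their change in bond order on average. Move sulfur to C1 and the saddle point has 2.28 Å for C7-C2 and 2.83 Å for C1-S8 at the transition state of the endo sulfur at more-substituted end path; there, the two forming bonds have made 21% of their change in bond order on average. Its exo partner comes to 2.24 Å for C7-C2 and 2.75 Å for C1-S8 at the transition state of the exo sulfur at more-substituted end path; there, the two forming bonds have made 24% of their change in bond order on average. Back on C7, the endo path shows 2.33 Å for C1-C2 and 2.44 Å for C7-S8 at the transition state of the endo sulfur at less-substituted end path; there, the two forming bonds have made 31% of their change in bond order on average.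

How high are the barriers? You need the ground rules for that: the level is ωB97M-V/def2-TZVP//B3LYP-D3(BJ)/def2-SVP in the gas phase, the energies are given in electronic energy and a barrier is counted from the separated molecules, unless something else is named. Set the four paths side by side: in rising order of the barrier in electronic energy above the separated molecules at ωB97M-V/def2-TZVP//B3LYP-D3(BJ)/def2-SVP in the gas phase: the endo sulfur at more-substituted end path, 5.1 kcal/mol; the exo sulfur at more-substituted end path, 6.8 kcal/mol; the endo sulfur at less-substituted end path, 9.1 kcal/mol, and the exo sulfur at less-substituted end path, 9.9 kcal/mol, about the same. Now take the pair with sulfur on C1, endo against exo. The barrier in electronic energy above the separated molecules at ωB97M-V/def2-TZVP//B3LYP-D3(BJ)/def2-SVP in the gas phase of the endo sulfur at more-substituted end path lies 1.7 kcal/mol below that of the exo sulfur at more-substituted end path. The endo sulfur at more-substituted end path is favoured over the exo sulfur at more-substituted end path, of the paths computed.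

Next, what can you say of the four transition states on the path from start to product? The transition state is early in all four paths. How evenly do the two new bonds progress? In rising order of the synchronicity at the transition state: the endo sulfur at more-substituted end path, 0.67, and the exo sulfur at more-substituted end path, 0.70, about the same; the exo sulfur at less-substituted end path, 0.86; the endo sulfur at less-substituted end path, 0.92.

Each path also ends in its own product, with its own reaction energy. In rising order of the reaction energy in electronic energy between the separate, relaxed molecules of the two sides at ωB97M-V/def2-TZVP//B3LYP-D3(BJ)/def2-SVP in the gas phase: the endo sulfur at more-substituted end path, -43.3 kcal/mol, and the exo sulfur at more-substituted end path, -42.6 kcal/mol, about the same; the endo sulfur at less-substituted end path, -39.9 kcal/mol, and the exo sulfur at less-substituted end path, -39.4 kcal/mol, about the same. Does the reaction energy go along with the barrier here? Among the four paths, in every pair that differs in both, the lower barrier in electronic energy above the separated molecules at ωB97M-V/def2-TZVP//B3LYP-D3(BJ)/def2-SVP in the gas phase goes with the lower reaction energy between the separate, relaxed molecules of the two sides; in one further pair the barrier differs though the reaction energy does not. And does the mean share of change in bond order at the transition state go along with the barrier? Among the four paths, in every pair that differs in both, the lower barrier in electronic energy above the separated molecules at ωB97M-V/def2-TZVP//B3LYP-D3(BJ)/def2-SVP in the gas phase goes with the smaller mean share of their change in bond order that the two forming bonds have made at the transition state; in one further pair the barrier differs though that share does not.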